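`CC(C)[n:6]1[n:1][cH:8][n:2][n:4]1`

Notes to self on this tetrazole ring. Start with the drawing. The ring has five atoms, four nitrogens and one carbon. The isopropyl group sits on N6, and N6 is also one end of a bond that must break, N6-N4. C8 carries the ring's one hydrogen and is one end of the other bond that must break, C8-N2. N1 sits between N6 and C8 and bears no group at all.

The step as drawn: `CC(C)[n:6]1[n:1][cH:8][n:2][n:4]1>>CC(C)[N-:6][N+:1]#[CH:8].[N:2]#[N:4]`.

The step drawn here, read from left to right, is a loss of dinitrogen from a 2-substituted tetrazole to a nitrile imine.

So N2 and N4 leave together as `N#N`, while N6, N1 and C8 stay with the isopropyl group as the open chain `[CH:8]#[N+:1][N-:6]C(C)C`, drawn with a negative charge on N6 and a positive one on N1.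

Two things are open. How high is the barrier for this step? And how far does that number, along with the reaction energy, differ from level to level?

Geometries first: the saddle point and the minima on both sides were optimised at B3LYP-D3(BJ)/def2-SVP, and every other level here is a single point on those structures.

For these notes, unless the sentence names something else, read every energy as electronic energy at B3LYP-D3(BJ)/def2-SVP in the gas phase and every barrier as measured from the reactant at its lowest located minimum.

The starting pair: the reactant has to get over a barrier that comes to 46.4 kcal/mol in electronic energy above the reactant at its lowest located minimum at B3LYP-D3(BJ)/def2-SVP in the gas phase. With that barrier comes a 27.2 kcal/mol reaction energy in electronic energy between the separate, relaxed molecules of the two sides at B3LYP-D3(BJ)/def2-SVP in the gas phase.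

Next stop, B3LYP/6-31G(d). The step now has a barrier that comes to 45.7 kcal/mol in electronic energy above the reactant at its lowest located minimum at B3LYP/6-31G(d)//B3LYP-D3(BJ)/def2-SVP in the gas phase. Its other number is a 25.2 kcal/mol reaction energy in electronic energy between the separate, relaxed molecules of the two sides at B3LYP/6-31G(d)//B3LYP-D3(BJ)/def2-SVP in the gas phase. In electronic energy in the gas phase, the change from B3LYP-D3(BJ)/def2-SVP to B3LYP/6-31G(d)//B3LYP-D3(BJ)/def2-SVP moves the barrier, counted from the reactant at its lowest located minimum, by 0.7 kcal/mol: the two values count as about the same.

What happens with the functional of the geometries kept and the basis set changed? That level is B3LYP-D3(BJ)/def2-TZVP. The reactant here faces a barrier that comes to 42.9 kcal/mol in electronic energy above the reactant at its lowest located minimum at B3LYP-D3(BJ)/def2-TZVP//B3LYP-D3(BJ)/def2-SVP in the gas phase. Alongside it stands a 20.2 kcal/mol reaction energy in electronic energy between the separate, relaxed molecules of the two sides at B3LYP-D3(BJ)/def2-TZVP//B3LYP-D3(BJ)/def2-SVP in the gas phase. In electronic energy in the gas phase, the change from B3LYP-D3(BJ)/def2-SVP to B3LYP-D3(BJ)/def2-TZVP//B3LYP-D3(BJ)/def2-SVP lowers the barrier, counted from the reactant at its lowest located minimum, by 3.5 kcal/mol.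

Now keep that basis set and change the functional, starting with PBE0-D3(BJ)/def2-TZVP. The step comes out with a barrier that comes to 52.9 kcal/mol in electronic energy above the reactant at its lowest located minimum at PBE0-D3(BJ)/def2-TZVP//B3LYP-D3(BJ)/def2-SVP in the gas phase. The two sides are then separated by a 32.5 kcal/mol reaction energy in electronic energy between the separate, relaxed molecules of the two sides at PBE0-D3(BJ)/def2-TZVP//B3LYP-D3(BJ)/def2-SVP in the gas phase. In electronic energy in the gas phase, the change from B3LYP-D3(BJ)/def2-SVP to PBE0-D3(BJ)/def2-TZVP//B3LYP-D3(BJ)/def2-SVP raises the barrier, counted from the reactant at its lowest located minimum, by 6.5 kcal/mol.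

Two levels remain on the same basis set, and ωB97M-V/def2-TZVP goes next. Here the reactant meets a barrier that comes to 53.3 kcal/mol in electronic energy above the reactant at its lowest located minimum at ωB97M-V/def2-TZVP//B3LYP-D3(BJ)/def2-SVP in the gas phase. Beside it goes a 27.0 kcal/mol reaction energy in electronic energy between the separate, relaxed molecules of the two sides at ωB97M-V/def2-TZVP//B3LYP-D3(BJ)/def2-SVP in the gas phase. In electronic energy in the gas phase, the change from B3LYP-D3(BJ)/def2-SVP to ωB97M-V/def2-TZVP//B3LYP-D3(BJ)/def2-SVP raises the barrier, counted from the reactant at its lowest located minimum, by 6.9 kcal/mol.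

The final entry in my notes is ωB97X-D/def2-TZVP. For this step the calculation has a barrier that comes to 53.8 kcal/mol in electronic energy above the reactant at its lowest located minimum at ωB97X-D/def2-TZVP//B3LYP-D3(BJ)/def2-SVP in the gas phase. The two sides are separated by a 27.4 kcal/mol reaction energy in electronic energy between the separate, relaxed molecules of the two sides at ωB97X-D/def2-TZVP//B3LYP-D3(BJ)/def2-SVP in the gas phase. In electronic energy in the gas phase, the change from B3LYP-D3(BJ)/def2-SVP to ωB97X-D/def2-TZVP//B3LYP-D3(BJ)/def2-SVP raises the barrier, counted from the reactant at its lowest located minimum, by 7.4 kcal/mol.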